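`[Cl:9][C:8][Cl:1].CC(C)(c1cccc(Cl)c1)[C:6]#[CH:2]`

Both reactions start from the same carbene, `[Cl:9][C:8][Cl:1]`, whose carbon C8 carries two chlorines, and in both it meets a terminal alkyne in which C2 bears hydrogen and C6 is bonded to a carbon with two methyl groups. The 3-chlorophenyl member is drawn as `[Cl:9][C:8][Cl:1].CC(C)(c1cccc(Cl)c1)[C:6]#[CH:2]>>CC(C)(c1cccc(Cl)c1)[C:6]1=[CH:2][C@:8]1([Cl:9])[Cl:1]`, and the trifluoromethyl member as `[Cl:9][C:8][Cl:1].CC(C)(C(F)(F)F)[C:6]#[CH:2]>>CC(C)(C(F)(F)F)[C:6]1=[CH:2][C@@:8]1([Cl:9])[Cl:1]`. In each, two bonds form, C8-C2 and C8-C6, and a three-membered ring closes, with C2 and C6 joined by a double bond in the product.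

One thing differs: the third substituent on the carbon that carries the two methyl groups, a 3-chlorophenyl group in one member and a trifluoromethyl group in the other. This group stands on no atom that gains a bond. The carbon that carries it is the neighbour of C6, a reacting atom. What does a change at this position do to the barrier? What does it do to the transition state and to the charges on the reacting atoms? And where does each step end? The drawn structures leave these questions open, and the calculation takes them in turn.

The barrier comes first. What follows is electronic energy at ωB97M-V/def2-TZVP on geometries from B3LYP-D3(BJ)/def2-SVP in the gas phase wherever nothing else is named, with each barrier counted from the separated molecules. Across the pair, from the trifluoromethyl member to the 3-chlorophenyl member the barrier in electronic energy above the separated molecules at ωB97M-V/def2-TZVP//B3LYP-D3(BJ)/def2-SVP in the gas phase goes down by 1.4 kcal/mol, from 3.1 kcal/mol to 1.7 kcal/mol.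

Now the two transition states, one member beside the other. The bond orders are of Wiberg's kind, in the IAO basis and the charges are IAO charges, at B3LYP-D3(BJ)/def2-SVP. On the position of the saddle point along the path, the transition state is early in both members. The carbon carrying the changed group is bonded to C6. Has C8-C6 moved between the members, and has C8-C2, at the terminal carbon? What charge sits on C8 and on C6, and how evenly do the bonds change? On these points, the two members are about the same in the mean share of their change in bond order that the two forming bonds have made, the charge on C8, the charge on C6 and the synchronicity, all at the transition state.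

C2 is the alkyne carbon that bears hydrogen, and its charge is the next thing to read. For this atom, the charge on C2 at the transition state of the trifluoromethyl member, -0.17 e, is more positive than that at the transition state of the 3-chlorophenyl member, -0.20 e.

The products are `CC(C)(C1=CC1(Cl)Cl)c1cccc(Cl)c1` and `CC(C)(C1=CC1(Cl)Cl)C(F)(F)F`. For the step as a whole, the reaction energy in electronic energy between the separate, relaxed molecules of the two sides at ωB97M-V/def2-TZVP//B3LYP-D3(BJ)/def2-SVP in the gas phase for the trifluoromethyl member, -68.4 kcal/mol, and that for the 3-chlorophenyl member, -68.4 kcal/mol, are about the same.

A second pair of barriers comes from the method that produced the geometries. The barrier in electronic energy above the separated molecules at B3LYP-D3(BJ)/def2-SVP in the gas phase for the 3-chlorophenyl member, -3.6 kcal/mol, is lower than that for the trifluoromethyl member, -1.9 kcal/mol.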